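In `N[C:8](N)=[N:5]O.C[CH:2]=[CH2:9]>>C[CH:2]1[N:5](O)[C:8](N)(N)[CH2:9]1`, two amino groups sit on C8, a hydroxyl group sits on N5, a methyl group sits on C2, and C9 is a bare methylene end. In this step a carbon-carbon bond forms, a carbon-nitrogen bond forms, a carbon-carbon double bond becomes a single bond and a carbon-nitrogen double bond becomes a single bond; the steps of its class, steps that start from two molecules, taken from a public data set and computed anew, all share this pattern of bonds between the same elements. The class takes in which changing bonds share an atom and leaves out all else in a structure; in size the members go up to 10 non-hydrogen atoms. The left-hand molecule is a hydroxyguanidine, and the part of it that reacts is the double bond between C8 and N5. The right-hand molecule is propene, and the part of it that reacts is the double bond between C2 and C9. Neither molecule contains a ring, and neither carries a formal charge. The labels fix which end goes to which. C9 joins C8 in a new carbon-carbon bond, and C2 joins N5 in a new carbon-nitrogen bond. C2-C9 drops to a single bond, and C8-N5 drops to a single bond. All the atoms of both molecules end up in one product, `C[CH:2]1[N:5](O)[C:8](N)(N)[CH2:9]1`. What is new in it is a ring of four atoms, made up of N5, C8, C9 and C2. C8 now bears N5 and C9 beside its amino groups and has no hydrogen. N5 now has three single bonds, to C2, C8 and oxygen. C2 is a ring carbon with one hydrogen, and C9 is a ring methylene.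
Electronic energies in the gas phase, barriers from the separated molecules; both levels on geometries from B3LYP-D3(BJ)/def2-SVP. This step's barrier is 58.6 kcal/mol at M06-2X/def2-TZVP and 56.6 kcal/mol at ωB97M-V/def2-TZVP: it moves by -2.0 kcal/mol. That move has a median of -1.0 kcal/mol in its class (85 steps computed alike) and runs from -2.0 kcal/mol to -0.4 kcal/mol in eight of ten: this step lies at the lower edge of that span. What carries over to a next step computed alike is the barrier at M06-2X/def2-TZVP plus the class's median, with an allowance of 1.0 kcal/mol, as an estimate of the barrier at ωB97M-V/def2-TZVP: of the steps counted, eight of ten or more bear that out. If nothing is added, this step's barrier at M06-2X/def2-TZVP is 2.0 kcal/mol off the one at ωB97M-V/def2-TZVP; adding the median gives 57.6 kcal/mol and leaves 1.0 kcal/mol: within the allowance. This step is itself among the 85 steps counted.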